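`CC(C)(C)[C:2]1=[CH:9][C@@H:5](C)[C:8](=[O:3])[CH2:1]1`

The bonds to be broken are C5-C8 and C1-C8, in this reaction: `CC(C)(C)[C:2]1=[CH:9][C@@H:5](C)[C:8](=[O:3])[CH2:1]1>>CC(C)(C)[C:2](/[CH:9]=[CH:5]\C)=[CH2:1].[C-:8]#[O+:3]`. The step drawn here, read from left to right, is a cheletropic loss of carbon monoxide from a cyclic ketone to a diene. The reactant `C[C@@H:5]1[CH:9]=[C:2](C(C)(C)C)[CH2:1][C:8]1=[O:3]` is a five-membered ring of C1, C2, C9, C5 and C8, and C8 is the ketone carbon, double-bonded to O3. C2 carries a tert-butyl group, C9 one hydrogen and C1 two hydrogens. C5 carries a methyl group and one hydrogen, and it is a stereocentre as drawn. Both broken bonds run from C8, and this atom leaves the ring with O3 as carbon monoxide, `[C-:8]#[O+:3]`, where C8-O3 is drawn as a triple bond, with a formal minus charge on C8 and a formal plus charge on O3. The other four ring atoms make up the chain of the open diene `[CH2:1]=[C:2](/[CH:9]=[CH:5]\C)C(C)(C)C`. No bond joins two atoms that were apart in the ketone. C5-C9 rises to a double bond, C2-C1 rises to a double bond, and C9-C2 drops to a single bond. C1 is a methylene end of the diene. C5 is an alkene carbon and no longer a stereocentre, and its methyl group is drawn cis to C2 across C5-C9. Both levels are run on one set of geometries, from B3LYP-D3(BJ)/def2-SVP; electronic energies in the gas phase are used throughout; by reaction energy is meant the difference between the separate, relaxed molecules of the two sides. This step's reaction energy is 33.2 kcal/mol at B3LYP-D3(BJ)/def2-SVP and 26.8 kcal/mol at B3LYP-D3(BJ)/def2-TZVP: a shift of -6.4 kcal/mol. Among the 454 steps counted for this class, the median shift is -6.3 kcal/mol and eight of ten fall between -6.9 kcal/mol and -5.6 kcal/mol; among those counted, this step lies inside that span. As to a further step of the class, take 6.3 kcal/mol off its reaction energy at B3LYP-D3(BJ)/def2-SVP to estimate the one at B3LYP-D3(BJ)/def2-TZVP, with a margin of 0.7 kcal/mol, that span's farthest reach from its median; such a margin covers the move from one level to the other and says nothing of the error left at the second. This step by the rule: 33.2 kcal/mol less 6.3 kcal/mol comes to 26.9 kcal/mol, against 26.8 kcal/mol at B3LYP-D3(BJ)/def2-TZVP; 0.1 kcal/mol apart, inside the margin.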